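Bonds first, on this one step: `[Rh+2:3]<-1<-2<-3<-4(<-[n:1]5n(c(cc(/C=C/C(=O)OC)c5-c5cccc[cH:5]5)=O)COC)(<-[c]5([c]1([c]4(C)[c]2([c-]35C)C)C)C)[O:2]C(=[O:4])C(C)(C)C>>[Rh+2:3]1<-2<-3<-4<-5(<-[n:1]6n(COC)c(=O)cc(/C=C/C(OC)=O)c6-c6cccc[c:5]16)(<-[c]1([c]2(C)[c-]3([c]4(C)[c]51C)C)C)<-[O:2]=C(C(C)(C)C)[OH:4]`

As drawn, Rh3-C5 and H5-O4 form, and C5-H5 breaks. What happens here is a carbon-hydrogen cleavage at rhodium in which a bound carboxylate takes the hydrogen. An arrow in the drawing shows a ligand atom that lends electrons to the metal, and arrows from neighbouring carbons stand for one side-on hold. OrbMol v2 (a neural network potential) yielded the coordinates and energies.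

Now the metal. In the starting complex Rh3 carries pentamethylcyclopentadienyl and pivalate. The pivalate reaches Rh3 through O2, and O4 is its carbonyl oxygen, free of the metal in the start drawing. The third ligand is a pyridazinone ring that lends through N1. The neighbouring ring nitrogen carries a methoxymethyl group, the carbon beyond it is a ring carbonyl, and further round sits an alkene ending in a methyl ester. The ring carbon next to N1 holds a phenyl ring, and C5 is an ortho carbon of that phenyl, the one carrying H5. In the end drawing Rh3 holds both N1 and C5, which makes a metallacycle through the two carbons linking them. The pivalate has become pivalic acid, still on the metal through O2, now its carbonyl oxygen.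

The drawing leaves several things open. How near is C5 to the metal before the step begins? At the start C5 touches Rh3, though no bond is drawn. Rh3-C5 passes from 2.62 Å in the reactant form to 2.23 Å at the saddle point and to 2.05 Å in the product form. Does the pivalate stay on Rh3 through all this? Rh3-O2 is 2.05 Å in the reactant form, 2.10 Å in the transition state and 2.17 Å in the product form. Where is the hydrogen at the top of the climb? In the reactant form C5-H5 is 1.09 Å, at the saddle point 1.36 Å. At the transition state H5-O4 is 1.28 Å, in the product form 0.99 Å. Along what line does it travel between the two atoms? At the transition state the angle C5-H5-O4 comes to 167°. How do the atoms around the metal sit at that point? The angle O2-Rh3-C5 measures 99° at the saddle. At the saddle point the angle N1-Rh3-C5 is 76°, in the product form 77°.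

On to the energies, with two notes to keep in mind. The complex bears a single positive charge overall, and the counterion was left out. OrbMol v2 imitates ωB97M-V/def2-TZVPD, and a small network trained at that level on similar steps corrected its electronic energies. Electronic energies hold no zero-point energy, and a hydrogen moves in this step. The scale is gas-phase electronic energy, from the starting form. The step has a barrier of 9.1 kcal/mol. One initial conformer stands behind the barrier. The barrier counts from the form with a free carboxylate arm, not from the chelate. The second minimum sits 2.2 kcal/mol below the first. The product form faces a return barrier of 11.3 kcal/mol.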